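The bonds to be made in `Oc1ccc(-[c:7]2[n:8][n:6][cH:2][n:1][n:4]2)cc1.[CH:3]#[CH:5]>>Oc1ccc([C@@:7]23[N:8]=[N:6][C@@H:2]([N:1]=[N:4]2)[CH:5]=[CH:3]3)cc1` are C7-C3 and C2-C5. The step drawn here, read from left to right, is a Diels-Alder reaction of an azine with an alkyne. The ring of the azine holds six atoms, four of them nitrogen. C7 carries the hydroxyphenyl group and stands between N4 and N8; C2 carries a hydrogen and stands between N1 and N6. No bond is drawn as breaking outright. N4-N1 and N8-N6 each rise to a double bond, and C7-N4, C7-N8, N1-C2 and N6-C2 each drop to a single bond. C3-C5 is drawn triple in the alkyne and double in the product. C7 and C2 end up joined through three bridges, one each by way of N8-N6, N4-N1 and C3-C5.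

One saddle point stands between the two ends of this path. How high is it? In which kind of energy is that height quoted, and from which starting point is it counted?

As a reference point, energies are given in electronic energy at ωB97M-V/def2-TZVP//B3LYP-D3(BJ)/def2-SVP in the gas phase and a barrier is counted from the separated molecules, unless something else is named. The calculation finds a barrier of 17.9 kcal/mol in electronic energy above the separated molecules at ωB97M-V/def2-TZVP//B3LYP-D3(BJ)/def2-SVP in the gas phase. Zero-point energy gives the step a barrier of 18.9 kcal/mol in electronic energy with zero-point energy above the separated molecules at ωB97M-V/def2-TZVP//B3LYP-D3(BJ)/def2-SVP in the gas phase. Next comes a barrier of 17.9 kcal/mol in enthalpy above the separated molecules at ωB97M-V/def2-TZVP//B3LYP-D3(BJ)/def2-SVP in the gas phase.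

The free energy of activation is the free-energy difference between the transition state and the starting species, the quantity that enters a rate constant. The harmonic treatment of the vibrations yields a barrier of 29.6 kcal/mol in free energy (harmonic, 1 atm) above the separated molecules at ωB97M-V/def2-TZVP//B3LYP-D3(BJ)/def2-SVP in the gas phase. Treating the low modes after Grimme brings a barrier of 29.7 kcal/mol in free energy (low modes after Grimme, 1 atm) above the separated molecules at ωB97M-V/def2-TZVP//B3LYP-D3(BJ)/def2-SVP in the gas phase. A change of standard state leads to a barrier of 27.7 kcal/mol in free energy (harmonic, 1 M) above the separated molecules at ωB97M-V/def2-TZVP//B3LYP-D3(BJ)/def2-SVP in the gas phase, and with the low modes treated after Grimme to a barrier of 27.8 kcal/mol in free energy (low modes after Grimme, 1 M) above the separated molecules at ωB97M-V/def2-TZVP//B3LYP-D3(BJ)/def2-SVP in the gas phase.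

Two partners can also be counted from the complex that they form. From that complex the calculation has a barrier of 21.4 kcal/mol in electronic energy above the complex of the two partners at ωB97M-V/def2-TZVP//B3LYP-D3(BJ)/def2-SVP in the gas phase. In free energy the same start yields a barrier of 24.2 kcal/mol in free energy (low modes after Grimme, 1 atm) above the complex of the two partners at ωB97M-V/def2-TZVP//B3LYP-D3(BJ)/def2-SVP in the gas phase. How far apart do the two zeros lie? Counted from the complex of the two partners the barrier in electronic energy at B3LYP-D3(BJ)/def2-SVP in the gas phase is 4.5 kcal/mol higher than counted from the separated molecules. The depth of the complex is no sharp number here: in a double-zeta basis close partners borrow each other's basis functions, and that lowers both the complex and the transition state by a few kcal/mol against the separated molecules.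

What remains is where the step leads. The path ends with a reaction energy of -31.0 kcal/mol in electronic energy between the minima at the two ends of the path at B3LYP-D3(BJ)/def2-SVP in the gas phase. The step has a reaction energy of -33.5 kcal/mol in electronic energy between the minima at the two ends of the path at ωB97M-V/def2-TZVP//B3LYP-D3(BJ)/def2-SVP in the gas phase.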